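Let us draw what the forecaster saw: `C[C@@:2]1([CH:3]=O)[CH:8]=[CH:6][CH:1]=[C:7]1c1ncco1>>C[C:2]1=[CH:8][CH:6]=[CH:1][C@:7]1(c1ncco1)[CH:3]=O`. The forecaster reasoned that the key point was the migrating atom, a carbonyl carbon. As drawn, from left to right, this step is a [1,5]-sigmatropic shift of an acyl group around a cyclopentadiene ring.

We are looking at a five-membered ring. C2 is its saturated carbon and bears the methyl group and the formyl group, whose carbon is C3. C7 sits next to C2 in the ring and bears the oxazole ring. As drawn, C3-C2 breaks and C3-C7 forms. C2-C8 and C1-C6 rise to double bonds, while C7-C1 and C6-C8 drop to single bonds. C7 ends up as the saturated ring carbon, carrying both the oxazole ring and the formyl group.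

The forecaster reasoned that an acyl carbon carried its own pi system, unlike an alkyl group. It expected the carbon-oxygen pi bond to overlap with the ring pi system at the transition state. It thought that the migrating carbon would be bound to both C2 and C7 in a bridged arrangement. That delocalisation was thought to keep the barrier below what a saturated alkyl group would need on this ring.

The forecaster argued that the two termini were not equivalent. It reasoned that the oxazole ring on the doubly bonded carbon C7 was conjugated with the diene in the reactant. It expected that conjugation to be lost in the product, with only a methyl group left on the diene. The forecaster concluded that the step would be somewhat uphill. It reasoned that the transition state should then shift toward the product side. The forecaster expected C3-C7 to be a little shorter than C3-C2, and it guessed a length for each of them. The forecaster concluded that the transition state would be late.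

Now we turn to the calculation. It finds a transition state with a single imaginary frequency of 410i cm-1. We write up C3-C2 at 1.55 Å at the reactant end of the path, and beside it C3-C2 at 1.96 Å at the transition state. For this distance, the forecast of 2.22 Å for C3-C2 proved 0.26 Å too long. On the forming side the optimised structure has C3-C7 at 1.90 Å. The forecast of 2.12 Å for C3-C7 proved 0.22 Å too long. Then comes C3-C7 at 1.56 Å at the product end of the path.

Before any energy goes on the board, we need a convention: what follows is free energy (harmonic, 1 atm) at ωB97X-D/def2-TZVP on geometries from B3LYP-D3(BJ)/def2-SVP in the gas phase, with each barrier counted from the minimum at the reactant end of the path, wherever nothing else is named. The calculation also tests the medium: at B3LYP-D3(BJ)/def2-SVP, in electronic energy, the SMD (solvation model based on density) continuum model of acetonitrile in place of the gas phase moves the barrier, counted from the reactant at its lowest located minimum, by 0.9 kcal/mol: the two values count as about the same. With toluene as the medium, at B3LYP-D3(BJ)/def2-SVP, in electronic energy, the SMD (solvation model based on density) continuum model of toluene in place of the gas phase moves the barrier, counted from the reactant at its lowest located minimum, by 0.6 kcal/mol: the two values count as about the same. Now the climb itself. In the calculation, keeping the structures of the saddle point and of the minima on both sides as B3LYP-D3(BJ)/def2-SVP gave them, the barrier in free energy (harmonic, 1 atm) above the minimum at the reactant end of the path in the gas phase is 16.9 kcal/mol at B3LYP-D3(BJ)/def2-SVP, 16.7 kcal/mol at B3LYP-D3(BJ)/def2-TZVP, 15.4 kcal/mol at M06-2X/def2-TZVP, 14.3 kcal/mol at PBE0-D3(BJ)/def2-TZVP and 17.1 kcal/mol at ωB97X-D/def2-TZVP. The blind forecast of 24.0 kcal/mol for the barrier in free energy (harmonic, 1 atm) above the minimum at the reactant end of the path at ωB97X-D/def2-TZVP//B3LYP-D3(BJ)/def2-SVP in the gas phase proved 6.9 kcal/mol too high. Between the two ends of the path we write a 4.5 kcal/mol reaction energy at ωB97X-D/def2-TZVP//B3LYP-D3(BJ)/def2-SVP in the gas phase, in free energy (harmonic, 1 atm), between the minima at the two ends of the path.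

For the bonding we need a second convention: bond orders are Wiberg bond orders in the IAO basis and charges are IAO charges, at B3LYP-D3(BJ)/def2-SVP. At the transition state the two bonds to the migrating carbon are C3-C7 with a bond order of 0.42 at the transition state and C3-C2 with a bond order of 0.37. In the ring we read C2-C8 with a bond order of 1.34 and C1-C6 with a bond order of 1.48. Next to them stand C7-C1 with a bond order of 1.24 and C6-C8 with a bond order of 1.39.

The migrating carbon carries a charge of 0.27 e on C3 at the reactant end of the path, and then a charge of 0.27 e on C3 at the transition state. The ring carbon it leaves has a charge of -0.01 e on C2 at the reactant end of the path, and then a charge of 0.03 e on C2 at the transition state. The ring carbon it reaches has a charge of -0.03 e on C7 at the reactant end of the path, and then a charge of -0.04 e on C7 at the transition state.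

How does the path run? Along the path the bonds change in one stage. Looking at the motion across the saddle, C3-C7 makes up 52% of the stretching of the two forming and breaking bonds in the imaginary mode, and C3-C2 makes up 48% of the stretching of the two forming and breaking bonds in the imaginary mode. How far have the two bonds come? C3-C7 has made 47% of its change in bond order at the transition state, and C3-C2 has made 62% of its change in bond order. On average the two forming and breaking bonds stand at 54% of their change in bond order. As for where the transition state stands on the path, the blind forecast that the transition state would be late does not hold: this is a central transition state.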